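In the open chain `C/[C:1](N)=[N:4]\[C:8](C)=[C:2](/C)N`, C1 carries a methyl group and an amino group and is double-bonded to N4. N4 is joined to C8, which carries a methyl group and is double-bonded to C2, and C2 carries a methyl group and an amino group. The drawn product `C[C:1]1(N)[N:4]2[C:8]1(C)[C:2]2(C)N` holds these four atoms in two three-membered rings, one of C1, N4 and C8 and one of C2, N4 and C8, with N4 and C8 common to both. Reading one drawing against the other, C8-C1 forms, C2-N4 forms, C8-C2 drops to a single bond and C1-N4 drops to a single bond. At the saddle point of this step the reacting atoms form a ring of four atoms.

The saddle point and the minima on both sides were optimised at B3LYP-D3(BJ)/def2-SVP. M06-2X/def2-TZVP and ωB97M-V/def2-TZVP enter as single points on those geometries. Two questions stay open: how high is the barrier at each level, and how far does each single point stand from the number of the geometry's own level?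

Energies are given in electronic energy at B3LYP-D3(BJ)/def2-SVP in the gas phase, unless something else is named, and a barrier is counted from the minimum at the reactant end of the path. The account starts at the level of the geometry itself. The calculation gives a barrier in electronic energy above the minimum at the reactant end of the path at B3LYP-D3(BJ)/def2-SVP in the gas phase that comes to 65.7 kcal/mol. What does M06-2X/def2-TZVP give for this saddle point? This single point yields a barrier in electronic energy above the minimum at the reactant end of the path at M06-2X/def2-TZVP//B3LYP-D3(BJ)/def2-SVP in the gas phase that comes to 62.4 kcal/mol. And what does ωB97M-V/def2-TZVP give? For this saddle point the second single point yields a barrier in electronic energy above the minimum at the reactant end of the path at ωB97M-V/def2-TZVP//B3LYP-D3(BJ)/def2-SVP in the gas phase that comes to 62.0 kcal/mol.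

Now the reaction energies, taken in the same order of levels. The step from the open chain to the two fused rings carries a 46.2 kcal/mol reaction energy in electronic energy between the minima at the two ends of the path at B3LYP-D3(BJ)/def2-SVP in the gas phase. Next comes a 38.0 kcal/mol reaction energy in electronic energy between the minima at the two ends of the path at M06-2X/def2-TZVP//B3LYP-D3(BJ)/def2-SVP in the gas phase. The third figure is a 38.6 kcal/mol reaction energy in electronic energy between the minima at the two ends of the path at ωB97M-V/def2-TZVP//B3LYP-D3(BJ)/def2-SVP in the gas phase.

What remains is the shift of the barrier. How large is it at M06-2X/def2-TZVP? Set against B3LYP-D3(BJ)/def2-SVP, M06-2X/def2-TZVP//B3LYP-D3(BJ)/def2-SVP lowers the barrier, counted from the minimum at the reactant end of the path, by 3.3 kcal/mol, both in electronic energy in the gas phase. And at ωB97M-V/def2-TZVP? Set against B3LYP-D3(BJ)/def2-SVP, ωB97M-V/def2-TZVP//B3LYP-D3(BJ)/def2-SVP lowers the barrier, counted from the minimum at the reactant end of the path, by 3.7 kcal/mol, both in electronic energy in the gas phase.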